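`COC(=O)[C:6](C#N)=[N+:9]=[N-:7].COC(=O)[C:3]#[N:4]`

The ring in which the bonds change holds five atoms, C6, N9, N7, N4 and C3, and it arises in this reaction: `COC(=O)[C:6](C#N)=[N+:9]=[N-:7].COC(=O)[C:3]#[N:4]>>COC(=O)[C@:6]1(C#N)[N:9]=[N:7][N:4]=[C:3]1C(=O)OC`. As drawn, from left to right, this step is a 1,3-dipolar cycloaddition of a diazo compound to a cyano group. Partner A is `COC(=O)[C:6](C#N)=[N+:9]=[N-:7]`, which bears C6, N7 and N9, and partner B is `COC(=O)[C:3]#[N:4]`, which bears C3 and N4.

Which groups sit on the reacting carbons? C6 carries an ester group and a cyano group, and C3 carries an ester group.

Which bonds have to change? The drawing joins C6 to C3 and N7 to N4, so two bonds form and the ring closes. In the same step C6-N9 drops to a single bond, and C3-N4 drops from a triple to a double bond.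

How long are the two new bonds at the saddle point? The optimised structure has lengths of 1.94 Å for C6-C3 and 2.09 Å for N7-N4 at the transition state. The product end of the path has a C6-C3 distance of 1.51 Å at the product end of the path and an N7-N4 distance of 1.46 Å.

How far has each new bond come on its way? Here by bond order is meant the Wiberg bond order in the IAO basis, by charge the IAO charge, at B3LYP-D3(BJ)/def2-SVP. In the calculation, C6-C3 has covered 49% of the way to its product bond order at the transition state, and N7-N4 has covered 38% of the way to its product bond order.

What remains of the bonds already present? The same point carries a C6-N9 bond order of 1.08, a C3-N4 bond order of 2.39 and an N9-N7 bond order of 2.35.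

Where does this point stand between reactants and product? The two forming bonds have made 43% of their change in bond order on average, and this is a central transition state. As for the course of the reaction, the path has a single stage.

Which partner gives up electrons on the way there? Partner A has given up 0.12 e of charge at the transition state, and partner B has taken up 0.12 e of charge at the transition state.

How high is the barrier? Unless something else is named, barriers are counted from the separated molecules and given in free energy (harmonic, 1 atm), in the gas phase, at ωB97M-V/def2-TZVP//B3LYP-D3(BJ)/def2-SVP. The calculation finds a barrier that comes to 38.5 kcal/mol in free energy (harmonic, 1 atm) above the separated molecules at ωB97M-V/def2-TZVP//B3LYP-D3(BJ)/def2-SVP in the gas phase.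

What does it cost, in electronic energy, to bend each partner into shape? The electronic distortion energy of partner B at B3LYP-D3(BJ)/def2-SVP in the gas phase, 12.1 kcal/mol, is smaller than that of partner A, 31.7 kcal/mol. Set against the attraction of the partners, the 31.7 kcal/mol of electronic energy to distort partner A, the 12.1 kcal/mol of electronic energy to distort partner B and the electronic interaction energy of -23.1 kcal/mol between them add up to the barrier of 20.7 kcal/mol in electronic energy above the separated molecules at B3LYP-D3(BJ)/def2-SVP in the gas phase.

Where does the step end? For the finished ring, the calculation gives a 14.1 kcal/mol reaction energy in free energy (harmonic, 1 atm) between the separate, relaxed molecules of the two sides at ωB97M-V/def2-TZVP//B3LYP-D3(BJ)/def2-SVP in the gas phase.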